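The forecaster thought of a three-membered ring opening while an acetyl group changes its place. What has to be known before that thought can be weighed? The structures come before anything else. The reactant is `[H]/N=[C:9]1\N[C@:3]1(C)[O:7][C:6](C)=O`. In it C9 and C3 share a ring of three atoms with a nitrogen, C3 bears a methyl group and O7, and O7 bears the acetyl carbon C6. The product is `[H]/N=[C:9](\N[C:3](C)=[O:7])[C:6](C)=O`, an open chain. Setting the two pictures side by side, C9-C3 breaks, C6-O7 breaks, C9-C6 forms, and C3-O7 rises to a double bond. The four reacting atoms C9, C3, O7 and C6 make up a ring of four atoms at the saddle point.

How long would the changing bonds be there? The forecaster reasoned that the ring bond would stretch easily and should be substantially elongated at the saddle point. It reasoned that the acetyl carbon would be only weakly attached to C9 there, and that a carbonyl carbon in such a cyclic transfer should have to come rather close before bonding counts. Where would the saddle point sit between the two sides? The forecaster expected it to be central. How high would the barrier be? The forecaster argued that opening the small ring and making an amide should put the product well below the reactant, and it concluded that the barrier should therefore stay moderate.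

Now to what the calculation gives, geometry before energy. The saddle point shows 1.76 Å for C9-C3 and 1.83 Å for C6-O7 and 2.12 Å for C9-C6 at the transition state. Lengths alone say nothing on how much bonding is left, and for that a convention is needed: the charges are IAO charges and the bond orders are of Wiberg's kind, in the IAO basis, at B3LYP-D3(BJ)/def2-SVP on the data set's geometries. With it the calculation gives a C9-C3 bond order of 0.46 at the transition state and a C6-O7 bond order of 0.38. For the new bond it gives a C9-C6 bond order of 0.27, and for the carbon-oxygen bond that gains double-bond character it gives a C3-O7 bond order of 1.24. What share of its change does each bond show? On the ring bond: C9-C3 has made 50% of its change in bond order. On the acetyl transfer: C6-O7 has made 65% of its change in bond order, and C9-C6 has made 30% of its change in bond order. For the two bonds at C6 the calculation states that at the transition state, C9-C6 is less advanced than C6-O7. Across the set: on average the three forming and breaking bonds stand at 48% of their change in bond order at the transition state.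

What must be fixed before an energy can be quoted? For all that comes next, the level is B3LYP-D3/TZVP in the gas phase and the energies are given in electronic energy, unless something else is named; a barrier is counted from the reactant as the data set optimised it on its own. The RGD1 data set gives the energies, at B3LYP-D3/TZVP; ours, on the set's geometries, are the bond orders and charges, at B3LYP-D3(BJ)/def2-SVP; the set assigned the saddle point to this reaction with a trained classifier, and it reports no path followed from it at a DFT level. The data set lists this step in the opposite direction: the side told here as the reactant is the one that it lists as the product, and the barrier told here is counted from the data set's own energies of the saddle point and of that side. How do the two sides compare in energy? The calculation gives a reaction energy in electronic energy at B3LYP-D3/TZVP in the gas phase (between the molecules of the two sides, each as the data set optimised it on its own) that comes to -47.2 kcal/mol. And the height of the saddle point? The calculation gives a 55.7 kcal/mol barrier in electronic energy at B3LYP-D3/TZVP in the gas phase (above the reactant as the data set optimised it on its own). For the way back it gives a 102.9 kcal/mol reverse barrier in electronic energy at B3LYP-D3/TZVP in the gas phase (above the product as the data set optimised it on its own).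

What became of each item? On the ring bond: the blind forecast of 2.05 Å for C9-C3 at the transition state came out 0.29 Å too long. On the new carbon-carbon bond: the forecast of 2.15 Å for C9-C6 came out 0.03 Å too long, which counts as a hit. On the place of the saddle point: the blind forecast that the transition state would be central holds: this is a central transition state. On the height: the blind forecast of 28.0 kcal/mol for the barrier in electronic energy at B3LYP-D3/TZVP in the gas phase (above the reactant as the data set optimised it on its own) came out 27.7 kcal/mol too low.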